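Which bonds have to be made and broken in `FC(F)(F)[C:9]#[N+:5][O-:4].c1coc([CH:2]=[O:8])n1>>FC(F)(F)[C:9]1=[N:5][O:4][C@@H:2](c2ncco2)[O:8]1`? As drawn, from left to right, this step is a 1,3-dipolar cycloaddition of a nitrile oxide to a carbonyl group.

C9-O8 and O4-C2 are the two new bonds, and no pair of bonded atoms comes apart. The triple bond C9-N5 drops to a double bond, and the carbonyl bond O8-C2 drops to a single bond.

Which molecules bring these atoms? The nitrile oxide supplies C9, N5 and O4, with the formal positive charge on N5 and the formal negative charge on O4. The aldehyde supplies its carbonyl carbon C2 and carbonyl oxygen O8.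

What sits at the reacting atoms? C9 carries a trifluoromethyl group. C2 carries one hydrogen and an oxazole ring, attached through the ring carbon that stands between the ring oxygen and the ring nitrogen.

What is new in the product? A five-membered ring now holds two oxygens, one nitrogen and two carbons, and it carries no formal charges. C2 has become a stereocentre, bearing O4 and O8 beside its hydrogen and oxazole ring.

On geometries from B3LYP-D3(BJ)/def2-SVP throughout: electronic energies in the gas phase, with barriers from the separated molecules.

+2.9 kcal/mol: by so much this step's barrier moves from B3LYP-D3(BJ)/def2-SVP, 11.3 kcal/mol, to B3LYP-D3(BJ)/def2-TZVP, 14.2 kcal/mol. Eight of ten of the 69 steps of its class computed alike show a move between +1.6 kcal/mol and +3.6 kcal/mol, with a median of +2.7 kcal/mol: this step lies inside that span. The barrier at B3LYP-D3(BJ)/def2-TZVP of a next step computed alike is estimated by its barrier at B3LYP-D3(BJ)/def2-SVP with the class's median added, give or take 1.1 kcal/mol: in the class itself that held for eight of ten or more of the steps. Left as it stands, this step's 11.3 kcal/mol at B3LYP-D3(BJ)/def2-SVP lies 2.9 kcal/mol from its barrier at B3LYP-D3(BJ)/def2-TZVP; with the median added the sum reads 14.0 kcal/mol and misses by 0.2 kcal/mol: within the allowance. This step is one of the 69 steps counted.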